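Exam question: follow the step `C[C:8]#[N+:6][CH2-:9].O=[N+]([O-])c1ccc([C:3]#[CH:4])cc1>>C[C:8]1=[N:6][CH2:9][C:3](c2ccc([N+](=O)[O-])cc2)=[CH:4]1` from the reactant end of its path to the product end.

The reactant end holds `C[C:8]#[N+:6][CH2-:9]` and `O=[N+]([O-])c1ccc([C:3]#[CH:4])cc1`. The step drawn here, read from left to right, is a 1,3-dipolar cycloaddition of a nitrile ylide to an alkyne. In the nitrile ylide, C8 carries a methyl group and is joined by a triple bond to N6, which bears the formal positive charge; N6 is also joined to the methylene end C9, which bears the formal negative charge. In the alkyne, C3 carries a benzene ring with a nitro group on it and is joined by a triple bond to C4, the terminal carbon with its one hydrogen. Two bonds form in this step, C8-C4 and C9-C3: the methyl-bearing carbon of the ylide joins the terminal carbon of the alkyne, and the methylene end joins the carbon that bears the ring. The product as drawn holds a five-membered ring made of four carbons and one nitrogen. In that drawing, C8 is joined to N6 by a double bond, N6 to C9 by a single bond, and C3 to C4 by a double bond; the methyl group and the nitrophenyl ring stay where they were.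

In this account, energies are given in electronic energy at B3LYP-D3(BJ)/def2-SVP in the gas phase and a barrier is counted from the complex of the two partners, unless something else is named. Throughout, the charges are IAO charges and the bond orders are of Wiberg's kind, in the IAO basis.

The atoms to look at are C8 with C4 and C9 with C3: 3% into the stretch of the path in which the bonds change, the electronic energy at B3LYP-D3(BJ)/def2-SVP in the gas phase stands at 3.8 kcal/mol above the complex of the two partners; C8-C4 is 2.60 Å long (bond order 0.10), C9-C3 is 3.01 Å long (0.05).

Where does the transition state lie? The transition state lies at 24% of the stretch of the path in which the bonds change.

How high is the barrier? The path has a 5.3 kcal/mol barrier in electronic energy above the complex of the two partners at B3LYP-D3(BJ)/def2-SVP in the gas phase. Beside it stands an 8.9 kcal/mol barrier in electronic energy above the complex of the two partners at ωB97M-V/def2-TZVP//B3LYP-D3(BJ)/def2-SVP in the gas phase.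

How far have the forming bonds come at the transition state? At the transition state the two forming bonds stand, on average, at 16% of their change in bond order; under 40% counts as early and over 60% as late, so it is early; the per cent of the stretch measures something else, the place on the way.

Do the two bonds change together or one after the other? Along the path C8-C4 changes before C9-C3. In figures, C8-C4 reaches half of its change at 45% of the stretch of the path in which the bonds change, and C9-C3 reaches half of its change at 63% of that stretch. The path runs in one stage.

Once more, C8-C4 and C9-C3 are the bonds to look at: 75% into the stretch of the path in which the bonds change, the electronic energy at B3LYP-D3(BJ)/def2-SVP in the gas phase stands at 35.2 kcal/mol below the complex of the two partners; C8-C4 is 1.63 Å long (bond order 0.95), C9-C3 is 2.10 Å long (0.65). The path goes on beyond the point at 75% of that stretch: the energy there is still 55.6 kcal/mol above the minimum at the product end of the path. The whole step comes out with a -90.8 kcal/mol reaction energy in electronic energy between the minima at the two ends of the path at B3LYP-D3(BJ)/def2-SVP in the gas phase.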